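How high is the barrier of this step, when one saddle point can be quoted as several different numbers?

Start with the groups on the reacting atoms in `N#C[C:4]1=[CH:9][CH:1]=[CH:8]CC1.COC(=O)[C:2]#[C:5]C(F)(F)F>>COC(=O)[C:2]1=[C:5](C(F)(F)F)[C@H:8]2CC[C@:4]1(C#N)[CH:9]=[CH:1]2`. In the six-membered ring, C4 carries the cyano group and is joined to a ring methylene. At the other end of the diene, C8 carries a hydrogen and is joined to the other ring methylene. The inner carbons C9 and C1 carry hydrogen as well. On the alkyne, C2 bears the ester group and C5 bears the trifluoromethyl group. Two bonds form, C4-C2 and C8-C5. Within the old diene, C4-C9 drops to a single bond, C1-C8 drops to a single bond, and C9-C1 rises to a double bond. In the product, C2 and C5 are joined by a double bond.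

As drawn, from left to right, this step is a Diels-Alder reaction with an alkyne as the dienophile.

Turning an acyl group about its bond to the alkyne carbon can give more than one saddle point, and only one of them is given here, so its barrier is not shown to be the lowest; in a check of twelve reactions of ester and ketone alkynes (b3lyp-d3bj with def2-svp, three starts each, one group turned) two or three were found, the next about as high as the lowest on ten.

Now try the barrier from the structures alone. The forecaster reasoned that the two withdrawing groups on the alkyne should pull its empty orbital low and strengthen its interaction with the filled diene orbital. It thought that a cyclic diene locked in the needed shape should help as well. The forecaster argued that the cyano group on C4 should slightly mismatch an electron-poor alkyne. Building a quaternary centre at C4 was thought to add cost. An alkyne was expected to give a barrier above that of a matching alkene, since the forming ring would have to bend a linear unit. For the whole reaction, the forecaster reasoned that trading two pi bonds for two new sigma bonds should run downhill. It thought that the lost diene conjugation should temper this.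

Now for what the calculation says. Here the level is ωB97M-V/def2-TZVP//B3LYP-D3(BJ)/def2-SVP in the gas phase, energies are told in electronic energy and a barrier is measured from the separated molecules, save where something else is named. The calculation gives a 13.1 kcal/mol barrier at ωB97M-V/def2-TZVP//B3LYP-D3(BJ)/def2-SVP in the gas phase, in electronic energy, above the separated molecules. Concerning the climb, the blind forecast of 22.0 kcal/mol for the barrier in electronic energy above the separated molecules at ωB97M-V/def2-TZVP//B3LYP-D3(BJ)/def2-SVP in the gas phase came out 8.9 kcal/mol too high.

Let us go one kind of energy at a time. Next comes a 14.3 kcal/mol barrier at ωB97M-V/def2-TZVP//B3LYP-D3(BJ)/def2-SVP in the gas phase, in electronic energy with zero-point energy, above the separated molecules. Then stands a 13.8 kcal/mol barrier at ωB97M-V/def2-TZVP//B3LYP-D3(BJ)/def2-SVP in the gas phase, in enthalpy, above the separated molecules. At B3LYP-D3(BJ)/def2-SVP in the gas phase, enthalpy in place of electronic energy moves the barrier, counted from the separated molecules, by 0.7 kcal/mol: the two values count as about the same.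

Free energy is the next kind, and here the step shows a 29.7 kcal/mol barrier at ωB97M-V/def2-TZVP//B3LYP-D3(BJ)/def2-SVP in the gas phase, in free energy (harmonic, 1 atm), above the separated molecules. At B3LYP-D3(BJ)/def2-SVP in the gas phase, free energy (harmonic, 1 atm) in place of electronic energy raises the barrier, counted from the separated molecules, by 16.6 kcal/mol.

The treatment of low modes after Grimme gives each vibration an entropy between that of a harmonic oscillator and that of a free rotor, closer to the rotor the softer the vibration, while zero-point energy and enthalpy stay harmonic. With that treatment the step has a 29.6 kcal/mol barrier at ωB97M-V/def2-TZVP//B3LYP-D3(BJ)/def2-SVP in the gas phase, in free energy (low modes after Grimme, 1 atm), above the separated molecules.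

Moving the standard state brings a 27.8 kcal/mol barrier at ωB97M-V/def2-TZVP//B3LYP-D3(BJ)/def2-SVP in the gas phase, in free energy (harmonic, 1 M), above the separated molecules. Its partner with the low modes after Grimme is a 27.7 kcal/mol barrier at ωB97M-V/def2-TZVP//B3LYP-D3(BJ)/def2-SVP in the gas phase, in free energy (low modes after Grimme, 1 M), above the separated molecules.

Last comes where the step leads. The step has a -47.9 kcal/mol reaction energy at ωB97M-V/def2-TZVP//B3LYP-D3(BJ)/def2-SVP in the gas phase, in electronic energy, between the minima at the two ends of the path. The path shows a -41.5 kcal/mol reaction energy at B3LYP-D3(BJ)/def2-SVP in the gas phase, in electronic energy, between the minima at the two ends of the path. The calculation also finds a -56.7 kcal/mol reaction energy at ωB97M-V/def2-TZVP//B3LYP-D3(BJ)/def2-SVP in the gas phase, in electronic energy, between the separate, relaxed molecules of the two sides. The blind forecast of -40.0 kcal/mol for the reaction energy in electronic energy between the separate, relaxed molecules of the two sides at ωB97M-V/def2-TZVP//B3LYP-D3(BJ)/def2-SVP in the gas phase came out 16.7 kcal/mol too high.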